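`O=c1o[cH:8][cH:7][cH:3][cH:5]1.C1CC1[CH:1]=[CH2:2]`

Student: What does putting a 4-methylphenyl group on C1 in place of a cyclopropyl group do to the barrier of this cycloaddition?

Tutor: Let us begin with the drawing, because a good deal can be read from it. The cyclopropyl member runs as `O=c1o[cH:8][cH:7][cH:3][cH:5]1.C1CC1[CH:1]=[CH2:2]>>O=C1O[C@@H:8]2[CH:7]=[CH:3][C@H:5]1[C@@H:1](C1CC1)[CH2:2]2`. In the ring `O=c1o[cH:8][cH:7][cH:3][cH:5]1`, C5 stands next to the carbonyl carbon and C8 next to the ring oxygen. The partner `C1CC1[CH:1]=[CH2:2]` carries its cyclopropyl group on C1, while C2 is a bare methylene end. In the other member the partner is `[CH2:2]=[CH:1]c1ccc(C)cc1`, with the 4-methylphenyl group on that same C1. Nothing else differs. Two bonds form, C5-C1 and C8-C2, so the group that varies stands directly on an atom that gains a bond. Compare both ends of the reaction and you can see that C1-C2 drops to a single bond and C3-C7 rises to a double bond.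

From the structures one would expect the alkene to donate into the ring and an electron deficiency to build on C1. The forecaster argued that an aryl ring would spread that deficiency over its carbons, with the para methyl group pushing in further density. It judged that a cyclopropyl group would help in the same way but more weakly. It concluded that the 4-methylphenyl member would have the lower barrier, and it guessed a figure for the gap.

Unless something else is named, an energy here is an electronic energy at ωB97M-V/def2-TZVP on geometries from B3LYP-D3(BJ)/def2-SVP in the gas phase and a barrier is counted from the separated molecules. The blind forecast that the 4-methylphenyl member would have the lower barrier holds: the barrier in electronic energy above the separated molecules at ωB97M-V/def2-TZVP//B3LYP-D3(BJ)/def2-SVP in the gas phase for the 4-methylphenyl member, 18.0 kcal/mol, is lower than that for the cyclopropyl member, 20.4 kcal/mol. On the size of the difference, the blind forecast of 2.0 kcal/mol for the gap by which the 4-methylphenyl member would lie below the other, both barriers taken in electronic energy above the separated molecules at ωB97M-V/def2-TZVP//B3LYP-D3(BJ)/def2-SVP in the gas phase, came out 0.4 kcal/mol too small, which counts as a hit. For the change you asked about, the barrier in electronic energy above the separated molecules at ωB97M-V/def2-TZVP//B3LYP-D3(BJ)/def2-SVP in the gas phase of the 4-methylphenyl member lies 2.4 kcal/mol below that of the cyclopropyl member.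

Now let us look at the two transition states, one bond at a time. Charges are IAO charges and bond orders are Wiberg bond orders in the IAO basis, at B3LYP-D3(BJ)/def2-SVP. The varied group stands on C1. The bond to take up now is therefore C5-C1. The share of its change in bond order that C5-C1 has made at the transition state of the cyclopropyl member, 33%, is larger than that at the transition state of the 4-methylphenyl member, 27%. At the other new bond, the share of its change in bond order that C8-C2 has made at the transition state of the cyclopropyl member, 46%, is smaller than that at the transition state of the 4-methylphenyl member, 52%. Within the member bearing the aryl ring, C8-C2 is further along than C5-C1 at the transition state of the 4-methylphenyl member. As for the position on the path, the transition state is early in both members. Turning to the reacting carbons, the two members are about the same in the charge on C5, the charge on C8, the charge on C1 and the charge on C2, all at the transition state.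

The step ends at the product, `O=C1O[C@@H]2C=C[C@H]1[C@@H](C1CC1)C2` for one member and `Cc1ccc([C@@H]2C[C@@H]3C=C[C@H]2C(=O)O3)cc1` for the other. For these two end points, the reaction energy in electronic energy between the separate, relaxed molecules of the two sides at ωB97M-V/def2-TZVP//B3LYP-D3(BJ)/def2-SVP in the gas phase for the 4-methylphenyl member, -29.1 kcal/mol, is higher than that for the cyclopropyl member, -30.7 kcal/mol. Last comes a second pair of barriers to set beside the first: the barrier in electronic energy above the separated molecules at B3LYP-D3(BJ)/def2-SVP in the gas phase for the cyclopropyl member, 16.4 kcal/mol, is higher than that for the 4-methylphenyl member, 13.3 kcal/mol.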